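How much does the barrier for opening this sulfur ring change when I change the level of theory?

Let us start with the drawing, `C[C:1]1(C)[CH:4]=[CH:2][CH:7]=[C:6](c2ccc(F)cc2)[S:5]1>>C[C:1](C)=[CH:4]/[CH:2]=[CH:7]\[C:6](c1ccc(F)cc1)=[S:5]`, and see what sits on the reacting atoms. C1 carries two methyl groups and is bonded to S5 and C4. C6, the other neighbour of S5, carries a fluorophenyl ring. The reactant is a six-membered ring of S5, C1, C4, C2, C7 and C6, with double bonds at C4-C2 and C7-C6.

Now compare the right-hand side. S5-C1 breaks, and the ring is gone. S5-C6, C1-C4 and C2-C7 each rise to a double bond, while C4-C2 and C7-C6 each drop to a single bond. The step drawn here, read from left to right, is a six-electron ring opening of a 2H-thiopyran, in which the bond from sulfur to the saturated ring carbon breaks, to an open-chain thiocarbonyl compound with a cis middle double bond.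

The saddle point and the minima on both sides were optimised at B3LYP-D3(BJ)/def2-SVP in the gas phase. Every other level is a single point on those structures. That leaves two open questions. What does going to each other level do to the barrier, and how high is the barrier at each one?

Here is the convention for the energies: energies are given in electronic energy at B3LYP-D3(BJ)/def2-SVP in the gas phase, unless something else is named, and a barrier is counted from the reactant at its lowest located minimum.

Begin with the shifts, and with the three levels whose names share the functional of the geometry's own level. Set against B3LYP-D3(BJ)/def2-SVP, B3LYP/6-31G(d)//B3LYP-D3(BJ)/def2-SVP lowers the barrier, counted from the reactant at its lowest located minimum, by 1.1 kcal/mol, both in electronic energy in the gas phase (this shift includes the effect of dropping the dispersion correction). Next, set against B3LYP-D3(BJ)/def2-SVP, B3LYP/def2-SVP//B3LYP-D3(BJ)/def2-SVP moves the barrier, counted from the reactant at its lowest located minimum, by 0.4 kcal/mol, which counts as about the same, both in electronic energy in the gas phase. Then, set against B3LYP-D3(BJ)/def2-SVP, B3LYP-D3(BJ)/6-31G(d)//B3LYP-D3(BJ)/def2-SVP moves the barrier, counted from the reactant at its lowest located minimum, by 0.7 kcal/mol, which counts as about the same, both in electronic energy in the gas phase.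

Two levels with other functionals remain. Set against B3LYP-D3(BJ)/def2-SVP, PBE0-D3(BJ)/def2-TZVP//B3LYP-D3(BJ)/def2-SVP raises the barrier, counted from the reactant at its lowest located minimum, by 4.9 kcal/mol, both in electronic energy in the gas phase. Finally, set against B3LYP-D3(BJ)/def2-SVP, ωB97X-D/def2-SVP//B3LYP-D3(BJ)/def2-SVP raises the barrier, counted from the reactant at its lowest located minimum, by 5.9 kcal/mol, both in electronic energy in the gas phase.

With the shifts in hand, we can turn to the barriers themselves, taking the levels in the same order after the geometry's own. Keeping the structures of the saddle point and of the minima on both sides as B3LYP-D3(BJ)/def2-SVP gave them, the barrier in electronic energy above the reactant at its lowest located minimum in the gas phase is 24.5 kcal/mol at B3LYP-D3(BJ)/def2-SVP, 23.4 kcal/mol at B3LYP/6-31G(d), 24.1 kcal/mol at B3LYP/def2-SVP, 23.8 kcal/mol at B3LYP-D3(BJ)/6-31G(d), 29.4 kcal/mol at PBE0-D3(BJ)/def2-TZVP and 30.4 kcal/mol at ωB97X-D/def2-SVP.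

What about the two ends of the step, the closed ring and the open chain? Between them the calculation has a 13.3 kcal/mol reaction energy in electronic energy between the separate, relaxed molecules of the two sides at B3LYP-D3(BJ)/def2-SVP in the gas phase. Next come an 8.1 kcal/mol reaction energy in electronic energy between the separate, relaxed molecules of the two sides at B3LYP/6-31G(d)//B3LYP-D3(BJ)/def2-SVP in the gas phase and a 9.3 kcal/mol reaction energy in electronic energy between the separate, relaxed molecules of the two sides at B3LYP/def2-SVP//B3LYP-D3(BJ)/def2-SVP in the gas phase. After those stands a 12.1 kcal/mol reaction energy in electronic energy between the separate, relaxed molecules of the two sides at B3LYP-D3(BJ)/6-31G(d)//B3LYP-D3(BJ)/def2-SVP in the gas phase. The two remaining levels give an 18.3 kcal/mol reaction energy in electronic energy between the separate, relaxed molecules of the two sides at PBE0-D3(BJ)/def2-TZVP//B3LYP-D3(BJ)/def2-SVP in the gas phase and a 17.4 kcal/mol reaction energy in electronic energy between the separate, relaxed molecules of the two sides at ωB97X-D/def2-SVP//B3LYP-D3(BJ)/def2-SVP in the gas phase.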